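Student: How does this small ring come apart, and how high is the climb?

Begin with what is drawn. The reactant `O=[c:6]1[o:3][nH:4][o:9]1` is a ring of four atoms. C6 bears a carbonyl oxygen outside the ring and is joined inside it to the two oxygens O3 and O9. Both of these oxygens are joined to N4, which carries a hydrogen. The products are `O=[C:6]=[O:9]` and `[O:3]=[NH:4]`. To get there, N4-O9 breaks and C6-O3 breaks. O9 stays with C6, and O3 stays with N4.

What would one expect from these structures alone? A forecaster who saw only the drawings reasoned as follows. The forecaster judged the bond between nitrogen and oxygen to be weak, since it joins two electronegative atoms that carry lone pairs. The forecaster thought the carbon-oxygen bond was strengthened by conjugation with the carbonyl group, and it reasoned that this bond would weaken only once the carbon could straighten. So N4-O9 was expected to change before C6-O3. The forecaster pictured no intermediate, and it reasoned that the ring would open in a single continuous passage. Since carbon dioxide is a very stable fragment, the forecaster argued that the step should release much energy and that the transition state should therefore be early. The weak bond was expected to keep the barrier moderate, while the forecaster thought the loss of conjugation and the four-center fragmentation would keep it from being trivial.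

Now walk along the computed path. Two conventions are needed for that. For the energies, barriers are counted from the minimum at the reactant end of the path; unless something else is named they are given in electronic energy, in the gas phase, at B3LYP-D3(BJ)/def2-SVP. For the bonds, by bond order is meant the Wiberg bond order in the IAO basis, by charge the IAO charge.

Look at the two ring bonds on the way up: at 27% of the stretch of the path in which the bonds change the electronic energy at B3LYP-D3(BJ)/def2-SVP in the gas phase is 24.6 kcal/mol above the minimum at the reactant end of the path, with N4-O9 at 1.83 Å (bond order 0.69), C6-O3 at 1.54 Å (0.75). Where is the top of the climb? In the calculation, the transition state lies at 41% of the stretch of the path in which the bonds change. At that top the path has a barrier in electronic energy above the minimum at the reactant end of the path at B3LYP-D3(BJ)/def2-SVP in the gas phase that comes to 29.9 kcal/mol. A single-point energy on the same geometries yields a barrier in electronic energy above the minimum at the reactant end of the path at ωB97M-V/def2-TZVP//B3LYP-D3(BJ)/def2-SVP in the gas phase that comes to 35.4 kcal/mol. On the height of the climb, the blind forecast of 22.0 kcal/mol for the barrier in electronic energy above the minimum at the reactant end of the path at B3LYP-D3(BJ)/def2-SVP in the gas phase was 7.9 kcal/mol too low.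

Next comes the location of the saddle point among the bond changes. The blind forecast that the transition state would be early does not hold: judged by how far the bond changes have come, the transition state is central.

How do the two breaking bonds stand relative to each other? Each has its own midpoint: N4-O9 is half changed at 39% of the stretch of the path in which the bonds change, and C6-O3 is half changed at 44% of that stretch. Turning to the sequence: the blind forecast that N4-O9 would change before C6-O3 along the path stays open: the calculation does not settle it.

Then keep your eye on the same two distances beyond the top, where the two fragments are taking shape: at 75% of the stretch of the path in which the bonds change the electronic energy at B3LYP-D3(BJ)/def2-SVP in the gas phase is 5.4 kcal/mol above the minimum at the reactant end of the path, with N4-O9 at 2.13 Å (bond order 0.06), C6-O3 at 1.93 Å (0.18). As to the shape of the whole passage, the blind forecast that the path would run in one stage holds: the path runs in one stage.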